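The forecaster could see the drawn structures and which bonds change; it could see no number of the calculation. The reaction as drawn:

`C(C)CCCOC(=O)CCC(=O)C[NH2+:11][C@@:10]([O-:4])(Oc1ccccc1)OC(C)(C)C.[nH:1]1cccc[c:9]1=[O:3]>>O([C@@:10]([OH:4])(OC(C)(C)C)[NH:11]CC(CCC(OCCCCC)=O)=O)c1ccccc1.[OH:3][c:9]1cccc[n:1]1`

The change drawn is a proton relay through 2-pyridone that turns a zwitterionic tetrahedral adduct into the neutral form.

What do the structures show? In the substrate, C10 carries O4, N11 and two further oxygens, one bearing a phenyl ring and the other a tert-butyl group. O4 bears a formal negative charge, and N11 bears a formal positive charge and H11. In the pyridone, N1 holds H1, and O3 stands on C9 as a carbonyl oxygen. Two bonds to hydrogen form, O4-H1 and H11-O3, and two break, N11-H11 and N1-H1.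

How high should the barrier be? The forecaster reasoned that O4 should be a very strong base and that N11 should be a strong acid. It expected that cancelling the two charges would release far more energy than the pyridone would spend on becoming its hydroxy tautomer. The forecaster judged that the step should be strongly downhill, and it assumed that the heavy atoms would need to move only slightly. From these points the forecaster inferred a figure for the barrier.

Where should H11 stand at the saddle point? The forecaster reasoned that the transfer of H1 from N1 to O4 should come first, since that half should release the most energy. It thought that moving H11 first would be less attractive, with a cation on the pyridone facing a negative O4. The forecaster expected O3 to become much more basic once N1 lost H1, and H11 should then follow. The forecaster concluded that H11 should belong to N11 at the saddle point, and it guessed lengths for N11-H11 and H11-O3.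

How high is the barrier in the calculation? Both geometries and energies were taken from a neural network potential named OrbMol v2. In all that follows, energies are gas-phase electronic energy, counted from the reactant-side minimum, where nothing else is named; in that minimum the molecules lie together as a single complex. The climb comes out as a 6.3 kcal/mol barrier. The blind forecast of 3.0 kcal/mol for the barrier came out 3.3 kcal/mol too low. The step has a -0.7 kcal/mol reaction energy, from one end of the path to the other, where the products remain together as one complex. At this level, and between these complexes, the step is less downhill than the forecaster expected. The barrier belongs to one starting conformer.

What does the transition state look like around H1? The Wiberg bond orders come from GFN2-xTB. The reactants show N1-H1 of length 1.04 Å at the reactant end. The transition state shows N1-H1 at 1.14 Å at the transition state beside an O4-H1 separation of 1.37 Å at the transition state, and the products show O4-H1 at 1.00 Å in the path's last minimum. The two contacts of H1 carry a bond order of 0.61 for N1-H1 in the transition state and a bond order of 0.27 for O4-H1.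

What of the two carbon-oxygen bonds at the reacting oxygens? The calculation reports a bond order of 1.19 for C10-O4 and a bond order of 1.31 for O3-C9.

That leaves H11. The reactants show N11-H11 measuring 1.05 Å at the path's start. The optimised transition state shows N11-H11 at 1.34 Å at the saddle point. The forecast of 1.12 Å for N11-H11 proved 0.22 Å too short. This bond carries a bond order of 0.37 for N11-H11, and its partner on the other side of H11 carries a bond order of 0.49 for H11-O3. The products show an H11-O3 length of 1.00 Å at the path's end, and the saddle point shows H11-O3 measuring 1.17 Å at the transition state. The forecast of 1.50 Å for H11-O3 proved 0.33 Å too long. The guess that H1 would move first did not hold: at the saddle point, the transfer of H11 is further along. The potential mimics ωB97M-V with def2-TZVPD. The energy of the saddle point was lowered by three tenths of a kcal/mol, a correction fitted to DFT on related steps.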